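The forecaster could see the structures of both sides, the bonds that change, the level and the medium; it could see no number from the calculation. The reaction as drawn is `C1(=Nc2c(nc(nc2NC1)N)N)CN[c:3]1ccc(C(OCC)=O)[cH:4][cH:5]1.[CH3:6]>>N(CC1=Nc2c(N)nc(N)nc2NC1)[C:3]1C=CC(=[CH:4][C@H:5]1[CH3:6])C(OCC)=O`. The step is an addition of a small carbon radical to a carbon of a six-membered aromatic ring. The ring of the substrate carries the ester group on one carbon and the amino nitrogen of the side chain on C3. C5 is the ring carbon between C3 and C4, and C6 is the carbon of the methyl radical. C5-C6 forms. In the product C5 bears the methyl group and its hydrogen, and C3 is drawn as the radical centre. As drawn, C5-C3 and C4-C5 drop to single bonds.

The forecaster reasoned that the main cost would lie in giving up the aromatic ring. It expected the new carbon-carbon bond and the spread of spin in the adduct to repay that cost only in part. It judged that addition to an unactivated benzene ring should serve as the yardstick, and that the substituents should change the barrier only slightly. The forecaster argued that the lone pair of the amino nitrogen on C3 should help carry the developing radical. It thought that the ester group should make the ring somewhat more electron-poor, and that the slightly nucleophilic methyl radical should welcome this. It expected dispersion attraction from the large substrate to lower the transition state. It concluded that the barrier should lie slightly below that of benzene. The forecaster expected an early transition state, because it judged the step exothermic. It expected the forming bond C5-C6 to be long there.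

The scale is gas-phase electronic energy, from the separated molecules. The neural network potential OrbMol v2 provided both geometries and energies. How high does the barrier lie? The calculation shows an 8.0 kcal/mol barrier. The blind forecast of 7.5 kcal/mol for the barrier lay 0.5 kcal/mol too low. The step as a whole has a -17.0 kcal/mol reaction energy, between the separated, relaxed molecules of both sides. At this level the step is exothermic, as the forecaster judged, but its guess that the loss of aromaticity would be repaid only in part did not hold for the adduct. The path began from one initial conformer.

Now the geometry around C5. The ring shows C5-C3 of length 1.40 Å at the path's reactant end and C4-C5 at 1.38 Å at the start of the path. The same two bonds then stand as C5-C3 at 1.42 Å at the saddle point and C4-C5 at 1.41 Å in the transition state. Next come C5-C3 at 1.50 Å in the path's last minimum, C4-C5 at 1.50 Å at the product end and C5-C6 at 1.55 Å in the path's last minimum. The forming bond itself appears as C5-C6 at 2.18 Å in the transition state. The forecast of 2.27 Å for C5-C6 ended up 0.09 Å too long. The potential imitates ωB97M-V in def2-TZVPD. To match DFT on steps of this kind, the energy of the separated reactants was raised by four tenths of a kcal/mol.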